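Which bonds have to be made and broken when `COc1cccc([C:1](=[CH2:9])[CH2:4][O:3][C:7](C)=[S:5])c1>>COc1cccc([C:1]([CH2:9][S:5][C:7](C)=[O:3])=[CH2:4])c1` is read from left to right, and how does the calculation treat this step?

The bond to make is S5-C9, and the bond to break is O3-C4. The step drawn here, read from left to right, is a [3,3] rearrangement of an O-allylic thiono compound to the S-allylic thiolo compound, drawn as one step.

Look at the left side atom by atom. C1 is an alkene carbon and the middle atom of the three-carbon chain C4, C1, C9. It holds a double bond to the methylene end C9 and a single bond to the methylene carbon C4, and it carries a benzene ring. That ring has a methoxy group meta to C1. C4 is bonded to O3, and O3 links C4 to C7. C7 has three partners: O3, a methyl group and S5, which is held by a carbon-sulfur double bond and has no other partner.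

Now the right side, the thiolo compound, an isomer of the molecule on the left. S5 stands between C9 and C7, and C9 is a methylene carbon joined to C1 by a single bond. C7 is a carbonyl carbon, and O3 is its oxygen, with no other partner. C4 is the methylene end of the alkene.

Four drawn bonds between these atoms change their order. C7-O3 rises to a double bond, and S5-C7 drops to a single bond. In the allyl part, C4-C1 rises to a double bond, and C1-C9 drops to a single bond.

Both levels are run on one set of geometries, from B3LYP-D3(BJ)/def2-SVP; the energies are electronic, in the gas phase; a reaction energy is the difference between the reactant and the product, each at its lowest located minimum. For this step the calculation gives a reaction energy of -14.5 kcal/mol at B3LYP-D3(BJ)/def2-SVP and of -15.8 kcal/mol at ωB97M-V/def2-TZVP: a shift of -1.3 kcal/mol. For this class (344 counted steps), the shift has a median of -1.3 kcal/mol, eight of ten from -1.9 kcal/mol to -0.8 kcal/mol; this step is among those counted and lies inside that span. With a further step of this class in hand, the estimate of the reaction energy at ωB97M-V/def2-TZVP is the value at B3LYP-D3(BJ)/def2-SVP less 1.3 kcal/mol; the margin is 0.6 kcal/mol (how far the span above reaches from its median); the margin tells how well the one level can stand in for the other in this class, not how accurate either is. Worked on this step, -14.5 kcal/mol less 1.3 kcal/mol makes -15.8 kcal/mol: the value at ωB97M-V/def2-TZVP, to the tenth.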